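In the reaction `c1cc([C:8]2(c3ccncc3)[N:3]=[N:5][CH2:6][S:9]2)ccn1>>c1cc([C-:8](c2ccncc2)[S+:9]=[CH2:6])ccn1.[N:3]#[N:5]`, C8 of the reactant carries two pyridine rings, and the methylene carbon C6 stands next to the sulfur atom S9. As drawn, from left to right, this step is a loss of dinitrogen from a 2,5-dihydro-1,3,4-thiadiazole to a reactive thiocarbonyl ylide, which goes on to a thiirane in the Barton-Kellogg olefination. The reactant contains a five-membered ring made up of C8, N3, N5, C6 and S9. A double bond joins N3 and N5; N3 is bonded to C8, and N5 is bonded to C6. S9 is the fifth ring atom, bonded to both C8 and C6. C8 bears no hydrogen: its four bonds go to N3, S9 and the two pyridine rings, each attached through the ring carbon opposite the pyridine nitrogen. C6 bears two hydrogens. Two bonds break in this step, C6-N5 and N3-C8, and both are carbon-nitrogen bonds of the ring. Their loss opens the ring and separates N3 and N5 from the carbon-sulfur fragment as a molecule of dinitrogen, in which N5-N3 rises to a triple bond. In the open-chain organic product, C6-S9 rises to a double bond. S9 now bears a formal positive charge, and C8 bears a formal negative charge alongside its two pyridine rings. B3LYP-D3(BJ)/def2-SVP, gas phase, for energies, geometries and harmonic frequencies alike; in this class one molecule passes through the saddle point, and both barriers count from the reactant at its lowest located minimum. To the electronic barrier is added the change in zero-point energy, the energy that a molecule's vibrations keep even at absolute zero. This step has an electronic barrier of 19.3 kcal/mol; with zero-point energy it stands at 17.0 kcal/mol: a correction of -2.3 kcal/mol. Four in five of 36 counted steps of the class show a correction from -2.8 kcal/mol to -2.3 kcal/mol, median -2.5 kcal/mol; this step's correction lies at the upper end of that range. Once 2.5 kcal/mol was taken off, the electronic barrier came within the margin, 0.3 kcal/mol, of the barrier with zero-point energy in at least four of five counted steps; estimate a further step likewise. The rule's answer for this step is 16.8 kcal/mol, the calculated barrier 17.0 kcal/mol; they part by 0.2 kcal/mol: inside the margin.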